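The one bond to be made in `C[C:8](/[CH:1]=[N:2]/c1ccc(-c2ccoc2)cc1)=[N+:9]=[N-:6]>>C[c:8]1[cH:1][n:2](-c2ccc(-c3ccoc3)cc2)[n:6][n:9]1` is N2-N6, and no bond has to be broken outright.

As drawn, from left to right, this step is a ring closure of an alpha-diazoimine to a 1,2,3-triazole.

What does the reactant hold at the reacting atoms? It is an open chain. A methyl group stands on C8, and C8 also carries the diazo group, whose central atom is N9 and whose terminal atom is N6. A single bond joins C8 to C1, which bears one hydrogen. C1 is double-bonded to N2, the imine nitrogen. The drawing gives N9 a positive formal charge and N6 a negative one.

What stands on N2? A benzene ring is attached there. At the para position of that ring sits a furan ring, attached through a carbon that is not bonded to the furan oxygen.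

What does the product look like? Its central ring has five atoms, in the order C8, C1, N2, N6, N9, and N9 is bonded back to C8. The new N2-N6 bond closes this ring. N2 now has three neighbours: C1, N6 and the benzene ring. N6 has two neighbours, N2 and N9, and bears no hydrogen. The product as drawn carries no formal charges.

What becomes of the chain bonds? N2-C1 drops to a single bond. C1-C8 gains double-bond character, and C8-N9 drops to a single bond.

The level is B3LYP-D3(BJ)/def2-SVP throughout, and the kind of energy is electronic; the zero of every barrier is the minimum at the reactant end of the path; the geometries are those optimised in the gas phase, and a solvent model enters by single-point energies on them. This step's barrier is 6.6 kcal/mol in the gas phase and 7.4 kcal/mol in a conductor-like polarizable continuum model of acetonitrile; the shift with the change of medium is +0.8 kcal/mol. Looking at all 39 counted steps of this class, a median shift of +0.8 kcal/mol is found, and a span of +0.7 kcal/mol to +1.0 kcal/mol for eight of ten; this step belongs to those counted and lies within that span. Turning to a further step of this class, its barrier in the gas phase plus 0.8 kcal/mol stands for the one in the conductor-like model of acetonitrile, in most cases within 0.2 kcal/mol, the span's greatest distance from the median; the margin is as wide as the shift scatters in the class and says nothing of a model's accuracy. Put to this step, the rule gives 6.6 kcal/mol plus 0.8 kcal/mol, or 7.4 kcal/mol: to the tenth the barrier computed in the conductor-like model of acetonitrile; the barrier in the gas phase, left as it is, lies 0.8 kcal/mol from the value computed in the conductor-like model of acetonitrile.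

How often such an estimate holds was counted on some computed cases of the class; for further cases it may hold less often.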